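`CC(=O)/[CH:8]=[N+:2](/C)[O-:5].O=[N+]([O-])/[CH:6]=[CH:7]/C(F)(F)F`

We begin with the ring of reacting atoms at the saddle point, five of them, C8, N2, O5, C7 and C6, and we write the reaction as drawn beside it: `CC(=O)/[CH:8]=[N+:2](/C)[O-:5].O=[N+]([O-])/[CH:6]=[CH:7]/C(F)(F)F>>CC(=O)[C@H:8]1[N:2](C)[O:5][C@H:7](C(F)(F)F)[C@H:6]1[N+](=O)[O-]`. As drawn, from left to right, this step is a 1,3-dipolar cycloaddition of a nitrone to an alkene.

Let us read the drawing. C8 carries the carbonyl group, C6 the nitro group and C7 the trifluoromethyl group. N2 bears a methyl group and a formal positive charge, and O5 a formal negative charge. Two bonds form, C8-C6 and O5-C7. C8-N2 drops to a single bond, and so does C6-C7. The saddle point on our board is the exo one, s-trans at the carbonyl group on C8.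

The saddle point and the minima on both sides are optimised at B3LYP-D3(BJ)/def2-SVP in the gas phase, and every other level is a single point on those geometries. So we have open questions. How high is the barrier at each level? What reaction energy stands beside it? How far does each level stand from the level of the geometries?

To fix our terms, energies are given in electronic energy at B3LYP-D3(BJ)/def2-SVP in the gas phase and a barrier is counted from the separated molecules, unless something else is named. Our starting value on the board is a barrier that comes to 2.8 kcal/mol in electronic energy above the separated molecules at B3LYP-D3(BJ)/def2-SVP in the gas phase.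

We take the other levels by name, one functional after another, one basis set after another. The first entry in the series is a barrier that comes to 2.3 kcal/mol in electronic energy above the separated molecules at M06-2X/6-31G(d)//B3LYP-D3(BJ)/def2-SVP in the gas phase. Beneath it we write a barrier that comes to 5.0 kcal/mol in electronic energy above the separated molecules at M06-2X/6-311+G(d,p)//B3LYP-D3(BJ)/def2-SVP in the gas phase. The third entry is a barrier that comes to 8.7 kcal/mol in electronic energy above the separated molecules at M06-2X/def2-TZVP//B3LYP-D3(BJ)/def2-SVP in the gas phase. Two levels remain, and we put them side by side: a barrier that comes to 8.9 kcal/mol in electronic energy above the separated molecules at ωB97X-D/6-311+G(d,p)//B3LYP-D3(BJ)/def2-SVP in the gas phase, and a barrier that comes to 8.1 kcal/mol in electronic energy above the separated molecules at ωB97M-V/def2-TZVP//B3LYP-D3(BJ)/def2-SVP in the gas phase.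

Now the reaction energies. For the level of the geometries, the calculation has a reaction energy that comes to -29.3 kcal/mol in electronic energy between the separate, relaxed molecules of the two sides at B3LYP-D3(BJ)/def2-SVP in the gas phase. The series of three carries a reaction energy that comes to -40.7 kcal/mol in electronic energy between the separate, relaxed molecules of the two sides at M06-2X/6-31G(d)//B3LYP-D3(BJ)/def2-SVP in the gas phase, a reaction energy that comes to -35.7 kcal/mol in electronic energy between the separate, relaxed molecules of the two sides at M06-2X/6-311+G(d,p)//B3LYP-D3(BJ)/def2-SVP in the gas phase and a reaction energy that comes to -32.4 kcal/mol in electronic energy between the separate, relaxed molecules of the two sides at M06-2X/def2-TZVP//B3LYP-D3(BJ)/def2-SVP in the gas phase. The remaining pair carries a reaction energy that comes to -30.7 kcal/mol in electronic energy between the separate, relaxed molecules of the two sides at ωB97X-D/6-311+G(d,p)//B3LYP-D3(BJ)/def2-SVP in the gas phase, and a reaction energy that comes to -34.2 kcal/mol in electronic energy between the separate, relaxed molecules of the two sides at ωB97M-V/def2-TZVP//B3LYP-D3(BJ)/def2-SVP in the gas phase.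

What separates each barrier from our starting value? We go through the levels in the same order. For the first entry, in electronic energy in the gas phase, the change from B3LYP-D3(BJ)/def2-SVP to M06-2X/6-31G(d)//B3LYP-D3(BJ)/def2-SVP moves the barrier, counted from the separated molecules, by 0.5 kcal/mol: the two values count as about the same. For the second, in electronic energy in the gas phase, the change from B3LYP-D3(BJ)/def2-SVP to M06-2X/6-311+G(d,p)//B3LYP-D3(BJ)/def2-SVP raises the barrier, counted from the separated molecules, by 2.2 kcal/mol. For the third, in electronic energy in the gas phase, the change from B3LYP-D3(BJ)/def2-SVP to M06-2X/def2-TZVP//B3LYP-D3(BJ)/def2-SVP raises the barrier, counted from the separated molecules, by 5.9 kcal/mol. Turning to the pair, in electronic energy in the gas phase, the change from B3LYP-D3(BJ)/def2-SVP to ωB97X-D/6-311+G(d,p)//B3LYP-D3(BJ)/def2-SVP raises the barrier, counted from the separated molecules, by 6.1 kcal/mol. And for the remaining level, in electronic energy in the gas phase, the change from B3LYP-D3(BJ)/def2-SVP to ωB97M-V/def2-TZVP//B3LYP-D3(BJ)/def2-SVP raises the barrier, counted from the separated molecules, by 5.3 kcal/mol.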